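`O=c1o[cH:3][cH:5][cH:4][c:1]1F.OC[C:9]#[CH:7]>>O=C1O[C@H:3]2[CH:5]=[CH:4][C@:1]1(F)[C:9](CO)=[CH:7]2`

`O=c1o[cH:3][cH:5][cH:4][c:1]1C(F)(F)F.OC[C:9]#[CH:7]>>O=C1O[C@H:3]2[CH:5]=[CH:4][C@:1]1(C(F)(F)F)[C:9](CO)=[CH:7]2`

The pair shown is made of two reactions of a single class: from left to right as drawn, a Diels-Alder reaction of a 2-pyrone with an alkyne each time.

The fluoro member and the trifluoromethyl member share the same alkyne partner, `[CH:7]#[C:9]CO`, which has a hydroxymethyl group on C9 and a hydrogen on the terminal carbon C7. Each left-hand side has two separate molecules: that alkyne and a pyrone, a six-membered ring containing one oxygen atom and a carbonyl carbon. In the pyrone, C3 is bonded to the ring oxygen and C1 to the carbonyl carbon, and the ring path between them runs through C5 and C4.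

Each right-hand side is one bridged molecule with C1 and C3 as its bridgeheads. Three bridges link them: C4 and C5, C9 and C7, and the carbonyl carbon with the ring oxygen. The right-hand side has two bonds that the left-hand side lacks, C1-C9 and C3-C7, and no bond is gone outright. C1-C4 and C5-C3 are double on the left as drawn and drop to single bonds. C4-C5 rises to a double bond. C9-C7 is triple on the left and double on the right.

The one group that changes is the one on C1: a fluorine atom in the fluoro member, a trifluoromethyl group in the trifluoromethyl member. On the left-hand side it sits directly on C1, an atom whose bonds change, across the ring from C3. On the right-hand side it is still on C1, which now carries the new bond to C9.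

Reactants and products keep their gas-phase structures, and the solvent model is applied to these in a single-point calculation; both reaction energies are defined alike: the difference between the separate, relaxed molecules of the two sides, with the left-hand side subtracted; the reaction energies compared are electronic ones, from the single level B3LYP-D3(BJ)/def2-SVP; a difference of 1.0 kcal/mol or less is too close to call; above that, the lower reaction energy is the more negative or less positive one.

Taken in the gas phase, the reaction energy is -41.1 kcal/mol in the fluoro member's case and -39.8 kcal/mol in the trifluoromethyl member's; the two differ by 1.3 kcal/mol, with the fluoro member the lower.

The fluoro member has a reaction energy of -39.7 kcal/mol in a conductor-like polarizable continuum model of toluene, the trifluoromethyl member one of -38.2 kcal/mol: the fluoro member is lower in reaction energy by 1.5 kcal/mol.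

The difference, the trifluoromethyl member's reaction energy less the fluoro member's, is itself a reaction energy: that of a formal exchange, the trifluoromethyl member's reaction run forwards and the fluoro member's run backwards.

As the medium changes, the fluoro member's reaction energy shifts by +1.4 kcal/mol, the trifluoromethyl member's by +1.6 kcal/mol: the difference goes from +1.3 kcal/mol to +1.5 kcal/mol, a change of 0.2 kcal/mol.

For 533 pairs from 315 reactions of the class, by size, reaction energies shift by 1.1 kcal/mol in the median and differences change by 0.3 kcal/mol; eight in ten differences change by no more than 0.5 kcal/mol; ranking is possible in the gas phase for 414 pairs: in the conductor-like model of toluene the ranking comes out the same in 395, opposite in none, too close to call in 19; that count includes this pair.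

In the case of one more pair from this class, no correction is applied: the difference in the gas phase is taken over in the conductor-like model of toluene, and eight times out of ten that misses by 0.5 kcal/mol or less; in 395 of the 414 ranked pairs the lower member stays the same; one reaction energy alone shifts by 1.1 kcal/mol in the median, at least double the 0.3 kcal/mol of a difference; the 0.5 kcal/mol reflects how the differences scatter, not how accurate the continuum model is.

The rule, applied to this pair, misses by 0.2 kcal/mol, within the 0.5 kcal/mol allowed; the fluoro member stays the lower member, in the gas phase and in the conductor-like model of toluene.

How often such an estimate holds was counted on some computed cases of the class; for further cases it may hold less often.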